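For `CC[C:4](=[O:9])[CH:5](O)[OH:7]>>CC[CH:4]([OH:9])[C:5](O)=[O:7]`, the bonds to be made are C4-H5 and O9-H7, and the bonds to be broken are C5-H5 and O7-H7. What changes in this step is this: a carbon-hydrogen bond forms, a hydrogen-oxygen bond forms, a carbon-hydrogen bond breaks, a hydrogen-oxygen bond breaks, a carbon-oxygen single bond becomes a double bond and a carbon-oxygen double bond becomes a single bond; the class of this step holds steps that start from one molecule, taken from two public data sets and computed anew, that share one pattern of such changes with it. The sorting looks at the changing bonds and at which of them share an atom, at nothing beyond in the molecule; the members hold up to 10 non-hydrogen atoms. The reactant is an open chain of four carbons. An ethyl group stands on C4, the carbon of a ketone, whose double bond goes to O9. C4 is bonded directly to C5, the end carbon of the chain. Besides C4, C5 carries three groups: the hydrogen H5, the hydroxyl group made up of O7 and H7, and a second hydroxyl group that bears no label. H5 moves from carbon to carbon, and H7 moves from oxygen to oxygen. At the saddle point the reacting atoms form a ring of six: C5, H5, C4, O9, H7 and O7. C5-O7 rises to a double bond, and C4-O9 drops to a single bond. The product is a hydroxy acid: C5 is now the carbon of a carboxylic acid, and C4 bears the former H5 and a new hydroxyl group made up of O9 and the former H7. Barriers from the minimum at the reactant end of the path, in electronic energy, in the gas phase, on geometries optimised at B3LYP-D3(BJ)/def2-SVP. At M06-2X/def2-TZVP this step's barrier is 43.7 kcal/mol, at ωB97M-V/def2-TZVP 42.2 kcal/mol: a move by -1.5 kcal/mol. Of its class 80 steps are computed alike: for them that move has a median of -0.9 kcal/mol, and eight of ten lie between -1.5 kcal/mol and -0.3 kcal/mol: this step lies at the lower edge of that span. What carries over to a next step computed alike is the barrier at M06-2X/def2-TZVP plus the class's median, with an allowance of 0.6 kcal/mol, as an estimate of the barrier at ωB97M-V/def2-TZVP: it held in eight of ten or more of these steps. With nothing added this step's barriers at M06-2X/def2-TZVP and at ωB97M-V/def2-TZVP lie 1.5 kcal/mol apart; the class's median added gives a sum of 42.8 kcal/mol, 0.6 kcal/mol away: within the allowance. This step is one of the 80 steps counted.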